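The reaction as drawn, `Cl[C:5]1=[CH:1][CH:8]=[CH:7][CH2:6][CH2:11]1.Cl[C:9]#[CH:13]>>Cl[c:5]1[cH:1][cH:8][cH:7][cH:6][cH:11]1.Cl[CH:9]=[CH2:13]`, places a chlorine on C5 of the six-membered ring, directly beside the methylene carbon C11, and a chlorine on the alkyne carbon C9; the other alkyne carbon, C13, bears one hydrogen. The step drawn here, read from left to right, is a transfer of two hydrogens from a cyclohexadiene to an alkyne, drawn as one step. The ring of `Cl[C:5]1=[CH:1][CH:8]=[CH:7][CH2:6][CH2:11]1` is a chlorocyclohexadiene with double bonds at C5-C1 and C8-C7, linked through C1-C8, and with two neighbouring methylene carbons, C6 and C11. C6 carries H6 and C11 carries H11. The C11-H11 bond breaks and the H11-C9 bond forms, which delivers H11 to the alkyne carbon bearing chlorine. The H6-C6 bond breaks and the H6-C13 bond forms, which delivers H6 to the alkyne carbon bearing hydrogen. New in `Cl[c:5]1[cH:1][cH:8][cH:7][cH:6][cH:11]1` is the benzene ring, in which C6 and C11 each bear one hydrogen. New in `[CH2:13]=[CH:9]Cl` is the double bond C13-C9, with chlorine and the former H11 on C9 and two hydrogens on C13. Gas phase, electronic energies, barriers from the separated molecules; the geometries come from B3LYP-D3(BJ)/def2-SVP. At B3LYP-D3(BJ)/def2-SVP this step's barrier is 21.7 kcal/mol, at B3LYP-D3(BJ)/def2-TZVP 25.4 kcal/mol: a move by +3.7 kcal/mol. That move has a median of +3.8 kcal/mol in its class (46 steps computed alike) and runs from +3.4 kcal/mol to +4.2 kcal/mol in eight of ten: this step lies inside that span. For a next step computed alike expect the barrier at B3LYP-D3(BJ)/def2-TZVP within 0.4 kcal/mol of its barrier at B3LYP-D3(BJ)/def2-SVP plus the class's median: eight of ten or more of the counted steps lay inside. Taken as it is, this step's barrier at B3LYP-D3(BJ)/def2-SVP misses the one at B3LYP-D3(BJ)/def2-TZVP by 3.7 kcal/mol; the median puts the sum at 25.5 kcal/mol, a distance of 0.1 kcal/mol: within the allowance. This step is not among the 46 steps counted. With the geometries unchanged, a better level, ωB97M-V/def2-TZVP, gives this step a barrier of 32.8 kcal/mol.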